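`C/C=C(\O)[CH:12]([NH2:9])[CH2:2]O>>C/C=C(\O)[C-:12]=[NH2+:9].O[CH3:2]` is the first reaction, and four of its atoms are named here. C12 is a carbon with four single bonds: one to the hydrogen H12, one to the amino nitrogen N9, one to the enol carbon that bears a hydroxyl group, and one to C2. H12 is the hydrogen on C12. N9 is the nitrogen of the amino group. C2 is a methylene carbon, and its other heavy neighbour is the oxygen of a primary alcohol. Next to C12 stands the enol: a carbon-carbon double bond with a hydroxyl group on the near carbon and a methyl group on the far one.

`C=[C:4]1[C:7](=O)[NH:3][CH:6]1C>>[H]/[N:3]=[CH:6]\C.C=[C:4]=[C:7]=O` is the second reaction, and its four named atoms are the four atoms of one ring. C4 is a ring carbon with a double bond out of the ring to a methylene end. C7 is the carbonyl carbon of the ring. N3 is the ring nitrogen, bonded to C7 and to C6, and it bears a hydrogen. C6 is the ring carbon with a hydrogen and a methyl group, and it is bonded to C4 as well. The link from C7 to N3 is an amide.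

The changes in the first reaction all touch C12 or its hydrogen. Across the arrow, C12-C2 breaks, and the hydroxymethyl group leaves the chain. C12-H12 breaks, and C2-H12 forms; the hydrogen that stood on C12 ends on C2. C12-N9 rises to a double bond. Three of these bonds run among C12, C2 and H12, a ring of three atoms at the transition state, and C12-N9 lies outside it.

What leaves is methanol: C2 now carries three hydrogens and still its hydroxyl group. What stays is the enol chain, ended by C12, which is drawn with a negative formal charge and a double bond to N9, which is drawn with a positive formal charge. The enol's double bond and hydroxyl group stand unchanged on both sides of the arrow.

In the second reaction the ring comes apart at two bonds that share no atom. C6-C4 breaks. N3-C7 breaks. C7-C4 rises to a double bond. C6-N3 rises to a double bond. These are the four bonds of the ring, and the reacting atoms form a ring of four atoms at the transition state too.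

On the product side, N3 and C6 stand in an imine, each with the hydrogen it bore, and C6 with its methyl group. C4 and C7 stand in a ketene: the methylene end, C4, C7 and the carbonyl oxygen make one unbranched chain of double bonds. Nothing on this side carries a formal charge.

Each drawing carries its hydrogens in several places. In the first reaction they sit on the methyl group, on the enol's double bond, on the enol's hydroxyl group, on C12, on N9, on C2 and on the alcohol oxygen. In the second reaction they sit on the methylene end, on N3, on C6 and on the methyl group.

The drawings share two features: in each a carbon-carbon bond breaks, and in each a carbon-nitrogen bond rises to a double bond. They part in others. The first reaction starts from an open chain with an enol, an amine and an alcohol. The second reaction starts from a ring with an amide and a double bond out of the ring. The first reaction carries a hydrogen from one carbon to another, and the second reaction leaves every hydrogen on the atom where it began.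

Set beside each other, one or more of the bonds that form or break in the first reaction end at a hydrogen atom, in the second reaction none does; both start from one molecule and end as more than one; the two are paired because their electronic barriers lie within 5.0 kcal/mol, their heavy atoms within three, they share no molecule and are not of one class.

The level is ωB97M-V/def2-TZVP on geometries from B3LYP-D3(BJ)/def2-SVP in the gas phase throughout; each barrier is counted from the minimum at the reactant end of the path. Zero-point and thermal terms come from a frequency calculation at B3LYP-D3(BJ)/def2-SVP, at 298.15 K.

The first reaction's barrier in kcal/mol: electronic energy 78.7; with zero-point energy 73.4; enthalpy 74.1; free energy (harmonic, 1 atm) 72.5; free energy (low modes after Grimme, 1 M) 72.7.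

For the second reaction, in kcal/mol: 74.8 in electronic energy, 71.8 with zero-point energy, 72.2 as an enthalpy, 70.9 as a free energy (harmonic, 1 atm), 71.1 as a free energy (low modes after Grimme, 1 M).

Moving the standard state from 1 atm to 1 M leaves both free-energy barriers as they are: in each reaction one species goes in and one saddle point comes out. The low modes' treatment after Grimme moves the first reaction's barrier by about +0.2 and the second's by about +0.1 kcal/mol in the last step, apart from the standard state.

The first reaction's barrier is the higher in both: by 3.9 kcal/mol in electronic energy and by 1.6 kcal/mol in free energy (low modes after Grimme, 1 M), a gap narrower by 2.3 kcal/mol. Step by step, the first reaction's barrier less the second's changes by -2.3 with zero-point energy, by +0.3 on the way to enthalpy, by -0.3 on the way to free energy and by 0.0 kcal/mol in the last step; a plus raises the first reaction's barrier against the second's. No other step moves the gap as far as zero-point energy does; among pairs of this kind (a hydrogen at the changing bonds in one reaction alone; both from one molecule to more than one) chosen as this one is, computed alike, in which one step leads at all, it is that step in 81 of every 100. Zero-point energy shifts the first reaction's barrier by -5.3 and the second reaction's by -3.0 kcal/mol; the lower of the two steps is the first reaction's.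

C12-H12 ties the carbon bearing the amino group to its hydrogen, at the point in the open chain where the enol carbon, N9 and C2 all meet.

As drawn, the first reaction starts with eleven bonds to hydrogen, the second with seven. The first reaction has eleven modes above 2,500 cm-1 in the reactant and ten at the saddle point; the second has seven and seven; in both the first count equals the number of bonds to hydrogen atoms; C12-H12, the one bond to hydrogen that breaks in the first reaction, stands beside one such mode that is missing at its saddle point; the second reaction has no bond to hydrogen that breaks and keeps every such mode.

Of the two zero-point steps the modes above 2,500 cm-1 give -4.1 in the first reaction and -0.2 kcal/mol in the second, the lower in the first reaction; all other modes together give -1.2 in the first and -2.8 kcal/mol in the second.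

In this pair, as in 82 of 100 of its kind, the lower zero-point step is that of the reaction with a hydrogen among the atoms whose bonds form or break; here every pair of the kind is counted, whichever step leads, and only the two zero-point steps are compared.

The modes above 2,500 cm-1 are the stretches of the bonds to hydrogen; in the first reaction the hydrogen whose bond breaks has no such stretch at the saddle point, and that stretch's zero-point energy comes off the barrier; the modes above 2,500 cm-1 put 3.9 kcal/mol between the two zero-point steps, and all other modes together close 1.6 kcal/mol of that gap again.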